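`C[Si](C)(C)[C:3](C)=[CH2:7].C[C:6](=[O:9])[O:4][OH:8]`

Start with the alkene. C3 carries a methyl group and a trimethylsilyl group, and C7 at the other end of the double bond is a bare methylene end. On the peracid, O8 carries H8 and is joined to O4, and O4 is joined to C6, the carbon that also holds the carbonyl oxygen O9 and a methyl group.

The reaction as drawn is `C[Si](C)(C)[C:3](C)=[CH2:7].C[C:6](=[O:9])[O:4][OH:8]>>C[Si](C)(C)[C@@:3]1(C)[CH2:7][O:8]1.C[C:6]([OH:9])=[O:4]`. As drawn, from left to right, this step is an epoxidation of an alkene by a peracid (the Prilezhaev reaction).

Reading the two sides, O8 ends up on both alkene carbons: C7-O8 forms and C3-O8 forms. H8 moves to the carbonyl oxygen: O8-H8 breaks and H8-O9 forms. O8-O4 breaks as well. C7-C3 drops to a single bond, C6-O9 drops to a single bond and O4-C6 rises to a double bond.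

The forecaster reasoned that the alkyl substitution on C3 should make the alkene a better nucleophile toward the peroxide oxygen. It reasoned that the silyl group should be a weaker donor than the methyl group. The forecaster expected a barrier a little below that of a simple monosubstituted alkene. The forecaster thought the hydrogen transfer and the loss of the oxygen-oxygen bond would keep the barrier from sinking further.

The forecaster reasoned that the step would trade a weak oxygen-oxygen bond and a carbon-carbon pi bond for two strong carbon-oxygen bonds and a carboxylic acid. It expected the epoxide ring to cost some of that gain. It thought the silyl group would add little. The forecaster concluded that the step should be strongly exothermic.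

Throughout, energies are given in electronic energy at ωB97M-V/def2-TZVP//B3LYP-D3(BJ)/def2-SVP in the gas phase and a barrier is counted from the separated molecules, unless something else is named. The step has a barrier that comes to 21.0 kcal/mol above the separated molecules, in electronic energy at ωB97M-V/def2-TZVP//B3LYP-D3(BJ)/def2-SVP in the gas phase. The blind forecast of 15.0 kcal/mol for the barrier in electronic energy above the separated molecules at ωB97M-V/def2-TZVP//B3LYP-D3(BJ)/def2-SVP in the gas phase proved 6.0 kcal/mol too low.

The two partners also form a complex on the way in, and that minimum is a second place to start counting. That start gives a barrier that comes to 26.9 kcal/mol above the complex of the two partners, in electronic energy at ωB97M-V/def2-TZVP//B3LYP-D3(BJ)/def2-SVP in the gas phase. The level that supplied the geometries has the same two starting points. Counted from the complex of the two partners the barrier in electronic energy at B3LYP-D3(BJ)/def2-SVP in the gas phase is 9.5 kcal/mol higher than counted from the separated molecules. One caution: in a basis of this size each partner borrows the other's basis functions once the two are close, which lowers the complex and the transition state by a few kcal/mol against the separated molecules (basis-set superposition).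

Now take the same structures through other levels. Keeping the structures of the saddle point and of the minima on both sides as B3LYP-D3(BJ)/def2-SVP gave them, the barrier in electronic energy above the separated molecules in the gas phase is 8.6 kcal/mol at B3LYP-D3(BJ)/def2-SVP, 22.6 kcal/mol at M06-2X/6-31G(d), 18.0 kcal/mol at ωB97X-D/6-311+G(d,p), 19.2 kcal/mol at ωB97X-D/def2-SVP and 21.0 kcal/mol at ωB97M-V/def2-TZVP. Set against the geometry's own level, going from B3LYP-D3(BJ)/def2-SVP to M06-2X/6-31G(d)//B3LYP-D3(BJ)/def2-SVP, in electronic energy in the gas phase, raises the barrier, counted from the separated molecules, by 14.0 kcal/mol. In the same way, going from B3LYP-D3(BJ)/def2-SVP to ωB97X-D/6-311+G(d,p)//B3LYP-D3(BJ)/def2-SVP, in electronic energy in the gas phase, raises the barrier, counted from the separated molecules, by 9.4 kcal/mol. Likewise, going from B3LYP-D3(BJ)/def2-SVP to ωB97X-D/def2-SVP//B3LYP-D3(BJ)/def2-SVP, in electronic energy in the gas phase, raises the barrier, counted from the separated molecules, by 10.6 kcal/mol.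

Solvent comes last, tried in four continuum settings. Going from the gas phase to a conductor-like polarizable continuum model of toluene at B3LYP-D3(BJ)/def2-SVP, in electronic energy, moves the barrier, counted from the separated molecules, by 0.4 kcal/mol: the two values count as about the same. Next, going from the gas phase to the SMD (solvation model based on density) continuum model of toluene at B3LYP-D3(BJ)/def2-SVP, in electronic energy, moves the barrier, counted from the separated molecules, by 0.5 kcal/mol: the two values count as about the same. For the polar medium, going from the gas phase to a conductor-like polarizable continuum model of acetonitrile at B3LYP-D3(BJ)/def2-SVP, in electronic energy, moves the barrier, counted from the separated molecules, by 1.0 kcal/mol: the two values count as about the same. Finally, going from the gas phase to the SMD (solvation model based on density) continuum model of acetonitrile at B3LYP-D3(BJ)/def2-SVP, in electronic energy, moves the barrier, counted from the separated molecules, by 0.3 kcal/mol: the two values count as about the same.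

That leaves where the step leads. The path delivers a -52.7 kcal/mol reaction energy between the minima at the two ends of the path, in electronic energy at ωB97M-V/def2-TZVP//B3LYP-D3(BJ)/def2-SVP in the gas phase. The geometry's own level shows a -52.7 kcal/mol reaction energy between the minima at the two ends of the path, in electronic energy at B3LYP-D3(BJ)/def2-SVP in the gas phase. The free molecules give a -48.7 kcal/mol reaction energy between the separate, relaxed molecules of the two sides, in electronic energy at ωB97M-V/def2-TZVP//B3LYP-D3(BJ)/def2-SVP in the gas phase. The blind forecast of -50.0 kcal/mol for the reaction energy in electronic energy between the separate, relaxed molecules of the two sides at ωB97M-V/def2-TZVP//B3LYP-D3(BJ)/def2-SVP in the gas phase proved 1.3 kcal/mol too low, which counts as a hit.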